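Which ring of atoms carries the bond changes in `C=[C:7](O)[C:1](=O)[NH:2]C>>C[N:2]=[C:1]=O.C=[CH:7]O`? A class here gathers steps in which the same bonds change; in this step a carbon-hydrogen bond forms, a carbon-carbon bond breaks, a hydrogen-nitrogen bond breaks and a carbon-nitrogen single bond becomes a double bond; its fellow members are steps that start from one molecule, from two public data sets, recomputed here. For the class it counts which bonds change and which of them share an atom, nothing else in the molecule; no member has more than 9 non-hydrogen atoms.

The ring belongs to the saddle point, where the reacting atoms C7, C1, N2 and H2 form a ring of four atoms. In the reactant C7 is bonded to C1, C1 to N2 and N2 to H2, and the link from H2 to C7 is missing.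

What is the reactant? It is a single molecule, a secondary amide whose carbonyl carbon carries an enol unit. C1 is that carbonyl carbon, double-bonded to an oxygen atom. N2 bears a methyl group and H2. C7 bears a hydroxyl group and, by a carbon-carbon double bond, a methylene end.

Which bonds change? The N2-H2 bond breaks and C7-H2 forms, which hands H2 from nitrogen to carbon. C1-C7 breaks, and the one molecule parts into two. N2-C1 rises to a double bond.

What is new in the two products? One is methyl isocyanate, in which C1 now bears a double bond to N2 as well as its double bond to oxygen. The other is vinyl alcohol, in which C7 now bears the former H2 where C1 stood.

In this class one molecule passes through the saddle point; its barriers here are measured from the minimum at the reactant end of the path, at B3LYP-D3(BJ)/def2-SVP, on that level's own geometries and harmonic frequencies, the gas ideal at 1 atm, 298.15 K. Zero-point energy, thermal enthalpy and entropy all change on the way up; the first two changes, and minus the temperature times the third, make the electronic barrier a free energy of activation. This step's barrier goes from 77.6 kcal/mol in electronic energy to 71.3 kcal/mol in free energy: by -6.3 kcal/mol. -1.0 kcal/mol is the entropy term by itself: translation and nearly all rotation of the single molecule carry through to the saddle point unchanged. 163 steps of the class are counted: their median correction is -5.2 kcal/mol, and four of five run from -7.4 kcal/mol to -3.5 kcal/mol; this step's correction lies inside that range. A margin of 2.2 kcal/mol around the electronic barrier less 5.2 kcal/mol took in at least four in five of these steps: keep it for a further step. What the median correction gives here, 72.4 kcal/mol, misses the computed 71.3 kcal/mol by 1.1 kcal/mol: inside the margin.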